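Exam question: which bonds must be made and broken in `[BH3-:4][NH3+:9].C1COC(C[CH:8]=[O:5])O1>>[BH2:4][NH2:9].C1COC(C[CH2:8][OH:5])O1`, what stands at the reacting atoms, and what barrier does this step have? As drawn, from left to right, this step is a transfer of two hydrogens from an amine borane to a carbonyl group.

The bonds to be made are H9-O5 and H4-C8; the bonds to be broken are H9-N9 and B4-H4. The amine borane `[BH3-:4][NH3+:9]` has two heavy atoms, B4 and N9, joined by one bond. B4 carries three hydrogens and a formal negative charge, and N9 carries three hydrogens and a formal positive charge. Of these six hydrogens, two react: H9 from N9 and H4 from B4. The other molecule, `[O:5]=[CH:8]CC1OCCO1`, is an aldehyde. C8 and O5 form its carbonyl group, drawn with a double bond, and C8 also carries one hydrogen and a methylene group. That methylene group links C8 to a five-membered ring of three carbons and two oxygens, at the ring carbon that lies between the two ring oxygens. No reacting atom lies in that ring. H9 passes to O5 and H4 passes to C8, each to one end of the carbonyl group, and C8-O5 drops to a single bond. In the alcohol `[OH:5][CH2:8]CC1OCCO1`, O5 now bears the former H9, while C8 bears the former H4 beside its own hydrogen and the methylene group; the five-membered ring is drawn unchanged. In `[BH2:4][NH2:9]`, B4 and N9 each bear two hydrogens and are drawn with no formal charges.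

Electronic energies in the gas phase, barriers from the complex of the two partners; both levels on geometries from B3LYP-D3(BJ)/def2-SVP. A complex of the two molecules lies 16.5 kcal/mol below them at B3LYP-D3(BJ)/def2-SVP, and the saddle point 5.1 kcal/mol below them: counted from the separated molecules the barrier would be negative, so the barriers here count from the complex. Keep basis-set superposition in mind: with a double-zeta basis, partners that sit close use each other's basis functions, so the complex and the saddle point both come out a few kcal/mol too low relative to the separated molecules. From B3LYP-D3(BJ)/def2-SVP to ωB97M-V/def2-TZVP this step's barrier goes from 11.4 kcal/mol to 15.1 kcal/mol: by +3.7 kcal/mol. In its class, 155 steps computed alike, the same change comes to +3.4 kcal/mol in the median and to between +2.4 kcal/mol and +4.3 kcal/mol in eight of ten: this step lies inside that span. What to allow for on a next step of this class computed alike: 1.0 kcal/mol around the barrier at B3LYP-D3(BJ)/def2-SVP with the class's median added, as in eight of ten or more of these steps. On this step itself 11.4 kcal/mol with the median added gives 14.8 kcal/mol, 0.3 kcal/mol from the 15.1 kcal/mol at ωB97M-V/def2-TZVP: within that allowance; with nothing added the two barriers lie 3.7 kcal/mol apart; this step is one of the 155 steps counted.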